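`CC(=O)[CH:8]=[N+:5]=[N-:9].FC(F)[C:1]#[CH:6]>>CC(=O)[C@H:8]1[N:5]=[N:9][C:1](C(F)F)=[CH:6]1`

`CC(=O)[CH:8]=[N+:5]=[N-:9].c1coc([C:1]#[CH:6])n1>>CC(=O)[C@@H:8]1[N:5]=[N:9][C:1](c2ncco2)=[CH:6]1`

Read from left to right, both reactions drawn here are of one class: each is a 1,3-dipolar cycloaddition of a diazo compound to an alkyne.

What stays the same in both reactions is the diazo partner and the way it joins the alkyne. That partner is a diazo compound: the diazo carbon C8 carries one hydrogen and an acetyl group, and it is joined to N5, which is joined to the end nitrogen N9. The alkyne is terminal: C6 carries a hydrogen, and C1 carries the group that differs. In both reactions two new bonds form, C8-C6 and N9-C1, and no bond is drawn as breaking. C8-N5 drops to a single bond, and C6-C1, a triple bond in the alkyne, is drawn as a double bond in the product. The difference lies in the group on C1, an atom that takes on one of the new bonds. In the difluoromethyl member that group is a carbon bearing two fluorines and a hydrogen; in the oxazol-2-yl member it is an oxazole ring, attached through the carbon between its oxygen and its nitrogen. Each product is a five-membered ring of C8, N5, N9, C1 and C6, with a double bond between N5 and N9, the acetyl group on C8 and the member's group on C1.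

Electronic energy and the gas phase apply to every barrier here; the zero of both barriers is the separated molecules; both levels use one set of geometries, optimised at B3LYP-D3(BJ)/def2-SVP; gaps of 1.0 kcal/mol or less are left uncalled.

At B3LYP/def2-SVP the barrier is 18.0 kcal/mol for the difluoromethyl member and 19.4 kcal/mol for the oxazol-2-yl member, a gap of 1.4 kcal/mol with the difluoromethyl member as the lower.

The difluoromethyl member's barrier stands at 11.8 kcal/mol and the oxazol-2-yl member's at 13.2 kcal/mol at B3LYP-D3(BJ)/def2-SVP; the gap is 1.4 kcal/mol, and the lower barrier is the difluoromethyl member's.

From B3LYP/def2-SVP to B3LYP-D3(BJ)/def2-SVP the difluoromethyl member's barrier moves by -6.2 kcal/mol and the oxazol-2-yl member's by -6.2 kcal/mol: taken as the oxazol-2-yl member's barrier less the difluoromethyl member's, the gap is +1.4 kcal/mol before the change and after, the same to the tenth.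

Among 327 counted pairs that 313 reactions of the class form, 6.9 kcal/mol is the median size of a barrier's move and 0.7 kcal/mol that of a gap's; eight of ten gaps move by 1.8 kcal/mol or less; among the 238 pairs with a called gap at B3LYP/def2-SVP the order is the same at B3LYP-D3(BJ)/def2-SVP for 184, the other way round for 11 and too close to call for 43; this pair is among those counted.

For a further pair of this class, the gap at B3LYP-D3(BJ)/def2-SVP is usually found within 1.8 kcal/mol of the gap at B3LYP/def2-SVP; a single barrier is another matter: its median move, 6.9 kcal/mol, is at least twice the gap's, 0.7 kcal/mol; none of these numbers says how accurate either level is.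

This pair's gap moves by 0.0 kcal/mol, within the allowance of 1.8 kcal/mol; the pair's order holds: the difluoromethyl member has the lower barrier at B3LYP/def2-SVP and at B3LYP-D3(BJ)/def2-SVP.

How often such an estimate holds was counted on some computed cases of the class; for further cases it may hold less often.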